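In the step `C[C:3](C)=[CH:6][CH:1]=[O:2].CO[CH:8]=[CH2:5]>>CO[C@@H:8]1[O:2][CH:1]=[CH:6][C:3](C)(C)[CH2:5]1`, two methyl groups sit on C3, one end of the carbon-carbon double bond of `C[C:3](C)=[CH:6][CH:1]=[O:2]`. The other end, C6, carries one hydrogen and links to the aldehyde carbon C1, whose oxygen is O2. In `[CH2:5]=[CH:8]OC`, the methoxy group sits on C8, and C5 is a methylene end. Two bonds form: C3-C5 joins the carbon with the two methyl groups to the methylene end, and O2-C8 joins the aldehyde oxygen to the carbon with the methoxy group. C3-C6 drops to a single bond, C5-C8 drops to a single bond and C1-O2 drops to a single bond, while C6-C1 rises to a double bond. The product `CO[C@H:8]1[CH2:5][C:3](C)(C)[CH:6]=[CH:1][O:2]1` is a six-membered ring as drawn, made of O2 and five carbons: C1, C6, C3, C5 and C8. In that ring, C8 carries two oxygens, O2 and the methoxy oxygen. The step drawn here, read from left to right, is a hetero-Diels-Alder reaction of a heterodiene with an alkene.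

The saddle point and the minima on both sides were optimised at B3LYP-D3(BJ)/def2-SVP in the gas phase. At the saddle point the reacting atoms form a ring of six atoms, and the shape is exo, with methoxy as the reference group. Two other levels, M06-2X/6-31G(d) and ωB97X-D/def2-SVP, enter as single points on those optimised geometries. What does each of them do to the barrier of this step, and by how much? How high is the barrier at each level? And what energy separates the two sides of the step?

For the energies that come next, the level is B3LYP-D3(BJ)/def2-SVP in the gas phase, the energies are given in electronic energy and a barrier is counted from the separated molecules, unless something else is named. For the first of the two other levels, with B3LYP-D3(BJ)/def2-SVP as the reference, M06-2X/6-31G(d)//B3LYP-D3(BJ)/def2-SVP gives a barrier, counted from the separated molecules, that is 2.9 kcal/mol higher, in electronic energy in the gas phase. On the same optimised structures, with B3LYP-D3(BJ)/def2-SVP as the reference, ωB97X-D/def2-SVP//B3LYP-D3(BJ)/def2-SVP gives a barrier, counted from the separated molecules, that is 3.8 kcal/mol higher, in electronic energy in the gas phase. These are differences, and the barriers themselves remain to be stated. Starting from the level of the optimisation, the barrier in electronic energy above the separated molecules in the gas phase, always with the saddle point and the minima on both sides as optimised at B3LYP-D3(BJ)/def2-SVP, comes to 15.8 kcal/mol at B3LYP-D3(BJ)/def2-SVP, 18.7 kcal/mol at M06-2X/6-31G(d) and 19.6 kcal/mol at ωB97X-D/def2-SVP.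

Now the two sides of the step, from the separate reactants to the ring. The optimised minima carry a reaction energy of -29.8 kcal/mol at B3LYP-D3(BJ)/def2-SVP in the gas phase, in electronic energy, between the separate, relaxed molecules of the two sides. The first single-point level assigns the same two sides a reaction energy of -37.6 kcal/mol at M06-2X/6-31G(d)//B3LYP-D3(BJ)/def2-SVP in the gas phase, in electronic energy, between the separate, relaxed molecules of the two sides. The second single-point level assigns them a reaction energy of -35.5 kcal/mol at ωB97X-D/def2-SVP//B3LYP-D3(BJ)/def2-SVP in the gas phase, in electronic energy, between the separate, relaxed molecules of the two sides.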